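`N#C[C:3]#[N+:2][O-:1].C/[CH:7]=[CH:4]\CO`

Let us draw the ring in which everything happens: O1, N2, C3, C4 and C7, five reacting atoms in a loop. Three of them come from `N#C[C:3]#[N+:2][O-:1]`, where O1 carries the formal negative charge, N2 the positive one, and C3 bears the cyano group. The other two are the alkene carbons of `C/[CH:7]=[CH:4]\CO`: C7 holds the methyl group, C4 holds the hydroxymethyl group, and the two substituents are drawn on the same side of the double bond.

Now we read off what has to happen on the way to `C[C@@H:7]1[O:1][N:2]=[C:3](C#N)[C@@H:4]1CO`. C3-C4 forms. O1-C7 forms. C3-N2, drawn triple at the start, drops to a double bond. C4-C7 drops to a single bond. In the product the cyano group still stands on C3, the methyl group on C7, the hydroxymethyl group on C4, and both C4 and C7 have become stereocentres.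

What is open? Where along the path does the transition state lie? How long are the two new bonds there, and what bond orders do they have? How high is the barrier? And where do the atoms stand near the product end?

Two conventions go on the board. For the bonds, the bond orders are of Wiberg's kind, in the IAO basis and the charges are IAO charges. For the energies, energies are given in electronic energy at B3LYP-D3(BJ)/def2-SVP in the gas phase, unless something else is named, and a barrier is counted from the complex of the two partners.

We walk from the reactant end and stop close to the top, with our eyes on the two gaps across the ring, one between C3 and C4, one between O1 and C7. In the calculation, at 26% of the stretch of the path in which the bonds change the electronic energy at B3LYP-D3(BJ)/def2-SVP in the gas phase is 14.2 kcal/mol above the complex of the two partners, with C3-C4 at 2.27 Å (bond order 0.24), O1-C7 at 2.41 Å (0.18). As for the saddle point itself, the transition state comes at 27% of the stretch of the path in which the bonds change. In terms of the bonds, judged by how far the bond changes have come, the transition state is early.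

How high is that top, then? The path's own level gives a barrier in electronic energy above the complex of the two partners at B3LYP-D3(BJ)/def2-SVP in the gas phase that comes to 14.2 kcal/mol. Single points on the same geometries yield a barrier in electronic energy above the complex of the two partners at ωB97M-V/def2-TZVP//B3LYP-D3(BJ)/def2-SVP in the gas phase that comes to 15.5 kcal/mol.

Next we ask about the manner of the change. Is there any pause on the way, or does it all run through in one sweep? According to the computed bond orders, along the path the bonds change in one stage. For each new bond we can mark a midpoint: C3-C4 is half changed at 43% of the stretch of the path in which the bonds change, and O1-C7 is half changed at 53% of that stretch.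

We leave the middle of the path and go on toward the ring as drawn in the product. What we look at now is the same pair of contacts, and the energy that belongs to them. Close to the product end, at 96% of the stretch of the path in which the bonds change the electronic energy at B3LYP-D3(BJ)/def2-SVP in the gas phase is 30.9 kcal/mol below the complex of the two partners, with C3-C4 at 1.55 Å (bond order 0.94), O1-C7 at 1.68 Å (0.79).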